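The case rests on two small molecules and on the groups at their reacting ends. In `CC(=O)[N-:8]/[N+:4](C)=[N:9]/C` a chain of three nitrogen atoms runs from N8 through N4 to N9. N8 carries an acetyl group and the formal negative charge. N4, in the middle, carries a methyl group and the formal positive charge. N9 carries a methyl group and is joined to N4 by a double bond. The second molecule is the alkyne `CC[C:2]#[C:7]C`, where C2 bears an ethyl group and C7 a methyl group.

Each end of the chain can meet each carbon of the triple bond, and this gives the fork. Both products are five-membered rings holding N8, N4, N9, C2 and C7. In both, N9-N4 drops to a single bond and C2-C7 drops from a triple to a double bond. Path 1 forms N9-C7 and N8-C2. Its scheme is `CC(=O)[N-:8]/[N+:4](C)=[N:9]/C.CC[C:2]#[C:7]C>>CC[C:2]1=[C:7](C)[N:9](C)[N:4](C)[N:8]1C(C)=O`. Path 2 forms N9-C2 and N8-C7. Its scheme is `CC(=O)[N-:8]/[N+:4](C)=[N:9]/C.CC[C:2]#[C:7]C>>CC[C:2]1=[C:7](C)[N:8](C(C)=O)[N:4](C)[N:9]1C`. In the ring from path 1 the acetyl-bearing nitrogen stands next to the carbon with the ethyl group; in the ring from path 2 it stands next to the carbon with the methyl group.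

The forecaster reasoned that the alkyne would offer the chain no real electronic handle. It reasoned that N8 would be the larger end of the chain. The forecaster thought that path 1 would place the two larger groups on the same side of the ring. It argued that path 2 would spread those groups more evenly. It thought that C2 would be the slightly better partner for N9. The forecaster expected that path 2 would have the lower barrier.

The level is ωB97M-V/def2-TZVP//B3LYP-D3(BJ)/def2-SVP in the gas phase and the energies are given in electronic energy, unless something else is named; a barrier is counted from the separated molecules. On the barriers, the blind forecast that path 2 would have the lower barrier does not hold: the barrier in electronic energy above the separated molecules at ωB97M-V/def2-TZVP//B3LYP-D3(BJ)/def2-SVP in the gas phase on path 1, 12.9 kcal/mol, and that on path 2, 12.7 kcal/mol, are about the same.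

What do the two saddle points look like? In each, the reacting atoms form a ring of five atoms. The charges are IAO charges and the bond orders are of Wiberg's kind, in the IAO basis, at B3LYP-D3(BJ)/def2-SVP. Take the bonds of the first path. N9-C7 stands at 30% of its change in bond order at the transition state of path 1, and N8-C2 stands at 28% of its change in bond order. At the transition state of path 1, N9-C7 and N8-C2 are about equally far along. The other pairing gives its own pair of values: N9-C2 stands at 30% of its change in bond order at the transition state of path 2, and N8-C7 stands at 28% of its change in bond order. N9-C2 and N8-C7 are about equally far along at the transition state of path 2. The transition state is early in both paths.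

Returning to the heights of the two saddle points, the barrier in electronic energy above the separated molecules at ωB97M-V/def2-TZVP//B3LYP-D3(BJ)/def2-SVP in the gas phase of path 2 and that of path 1 lie 0.2 kcal/mol apart, which counts as about the same. Path 2 and path 1 lie too close to name a winner.

What then differs at these structures? The nitrogen ends give one answer: the two paths are about the same in the charge on N9 and the charge on N8, all at the transition state. The alkyne carbons are the atoms that change partners between the paths. One structure has C7 with a charge of -0.06 e at the transition state of path 1 beside C2 with a charge of -0.02 e. The other has C2 with a charge of -0.07 e at the transition state of path 2 beside C7 with a charge of -0.02 e.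

The products are the next place to compare, with the acetyl group in its two ring positions. For these rings, the reaction energy in electronic energy between the separate, relaxed molecules of the two sides at ωB97M-V/def2-TZVP//B3LYP-D3(BJ)/def2-SVP in the gas phase on path 1, -65.3 kcal/mol, is lower than that on path 2, -59.6 kcal/mol. A last comparison returns to the barriers: the barrier in electronic energy above the separated molecules at B3LYP-D3(BJ)/def2-SVP in the gas phase on path 1, 6.5 kcal/mol, and that on path 2, 6.4 kcal/mol, are about the same.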